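The bonds to make and break run between labelled atoms of `C/[C:8](=[N:5]\c1ccoc1)[O:7][c:4]1ccccc1>>C[C:8]([N:5](c1ccoc1)[c:4]1ccccc1)=[O:7]`: C4-N5 forms and C4-O7 breaks, in the same step. The starting molecule is a phenyl acetimidate with a furyl group on nitrogen. Its carbon C8 carries a methyl group, a double bond to N5 and a single bond to O7. O7 links C8 to C4, a carbon of a phenyl ring with no other substituent, and each of the two ring carbons beside C4 bears a hydrogen. N5 has two neighbours, C8 and a carbon of the furan ring, and one ring carbon lies between that attachment point and the ring oxygen on the short way round. O7 and N5 sit on the same carbon, so the phenyl ring moves between two neighbours of C8 within one molecule. The product is a tertiary amide: O7-C8 rises to a double bond, C8-N5 drops to a single bond, and N5 now bears the phenyl ring through C4, next to the furan ring and C8.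

For this reaction's class there is a card (a summary in numbers, counted over reactions of one class), made from 36 reactions that we computed ourselves; as drawn, each is a Chapman rearrangement; they all start from an aryl or pyridin-2-yl N-methylimidate, a phenyl acetimidate with an aryl or furyl group on nitrogen, or phenyl N-(3-methoxyphenyl)formimidate, with a second aromatic ring on the imidoyl carbon, on the ring that shifts or on nitrogen. All energies here are electronic, at ωB97M-V/def2-TZVP//B3LYP-D3(BJ)/def2-SVP in the gas phase, and a barrier is measured from the minimum at the reactant end of the path. With 41.0 kcal/mol as their median, eight of ten of the card's barriers fall between 39.4 kcal/mol and 44.5 kcal/mol. How far the median of the others carries as an estimate, the members show: left out in turn and given it, they are missed by 1.8 kcal/mol on the mean; for 53% of them it lies within two kcal/mol. Estimated from the other members alone, this reaction's barrier is 40.8 kcal/mol. The calculation on this reaction itself puts the barrier at 42.9 kcal/mol. This reaction's barrier falls inside the span of eight of ten of the card's barriers. Estimate and calculation lie 2.1 kcal/mol apart, the estimate too low; on the mean the card errs by 1.8 kcal/mol, so this miss is about as large. At the saddle point, eight of ten of the card's reactions show C4-N5 at 1.81 Å to 1.89 Å; estimate 1.83 Å, calculation 1.87 Å; eight of ten of the card's reactions show C4-O7 at 1.69 Å to 1.79 Å; estimate 1.70 Å, calculation 1.76 Å.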